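A: Begin with the groups around the reacting atoms in `C[C:9]1=[CH:6][C@H:7](C)[C:1](=[O:2])[CH2:3]1`, the methyl member. Its ring has five atoms: C1, C3, C9, C6 and C7. C1 is the carbonyl carbon and carries O2. C3 is a methylene group between C1 and C9. C7 stands on the other side of C1 and carries a methyl group and one hydrogen. C6 carries one hydrogen and is doubly bonded to C9. C9 carries another methyl group, and that is the position that varies.

B: What has to happen to that ring?

A: The whole change is `C[C:9]1=[CH:6][C@H:7](C)[C:1](=[O:2])[CH2:3]1>>C[C:9](/[CH:6]=[CH:7]\C)=[CH2:3].[C-:1]#[O+:2]`. C7-C1 breaks and C3-C1 breaks in the same step, and C1 leaves with O2 as carbon monoxide. Two bonds break and none forms. In the open chain C7-C6 rises to a double bond, C9-C3 rises to a double bond, and C6-C9 drops to a single bond; in the departing carbon monoxide C1-O2 rises to a triple bond. What remains is the diene `C=C(C)/C=C\C`.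

B: And the varied group: where does it stand relative to the bonds that break?

A: C9 is bonded to C3, one end of C3-C1, and to C6, which is bonded to C7, one end of C7-C1. C9 itself has no bond to C1. So C9 is two bonds from C1 along the C3 side of the ring and three bonds from C1 along the C7 side. Every member keeps these labels on its five ring atoms.

B: Which members are there, and how do they sort?

A: Sort them by the atom bonded to C9. In the 4-nitrophenyl member `C[C@@H:7]1[CH:6]=[C:9](c2ccc([N+](=O)[O-])cc2)[CH2:3][C:1]1=[O:2]`, the 4-bromophenyl member `C[C@H:7]1[CH:6]=[C:9](c2ccc(Br)cc2)[CH2:3][C:1]1=[O:2]` and the 4-methoxyphenyl member `COc1ccc([C:9]2=[CH:6][C@@H:7](C)[C:1](=[O:2])[CH2:3]2)cc1`, that atom is a carbon of a benzene ring, and the nitro group, the bromine atom or the methoxy group stands at the ring position opposite the link to C9. In the bromo member `C[C@@H:7]1[CH:6]=[C:9](Br)[CH2:3][C:1]1=[O:2]` and the chloro member `C[C@@H:7]1[CH:6]=[C:9](Cl)[CH2:3][C:1]1=[O:2]`, the halogen atom itself sits on C9. In the methyl member and the trifluoromethyl member `C[C@@H:7]1[CH:6]=[C:9](C(F)(F)F)[CH2:3][C:1]1=[O:2]`, C9 bears a carbon outside any ring, with three hydrogens or three fluorines on it.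

B: Then what is open?

A: Three questions. How high is the barrier for each member? What reaction energy goes with it? And how do the two breaking bonds stand at the transition state?

B: Start with the barriers.

A: Barriers are counted from the reactant at its lowest located minimum; unless something else is named they are given in electronic energy, in the gas phase, at ωB97M-V/def2-TZVP//B3LYP-D3(BJ)/def2-SVP. Set the methyl member beside the 4-nitrophenyl member: the barrier in electronic energy above the reactant at its lowest located minimum at ωB97M-V/def2-TZVP//B3LYP-D3(BJ)/def2-SVP in the gas phase for the methyl member, 60.6 kcal/mol, and that for the 4-nitrophenyl member, 60.1 kcal/mol, are about the same.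

B: And the two members with a halogen on C9?

A: The barrier in electronic energy above the reactant at its lowest located minimum at ωB97M-V/def2-TZVP//B3LYP-D3(BJ)/def2-SVP in the gas phase for the bromo member, 59.2 kcal/mol, and that for the chloro member, 59.2 kcal/mol, are about the same.

B: Now a pair from different groups: the trifluoromethyl member and the 4-bromophenyl member.

A: The barrier in electronic energy above the reactant at its lowest located minimum at ωB97M-V/def2-TZVP//B3LYP-D3(BJ)/def2-SVP in the gas phase for the trifluoromethyl member, 59.4 kcal/mol, and that for the 4-bromophenyl member, 60.2 kcal/mol, are about the same. That leaves a barrier of 60.7 kcal/mol in electronic energy above the reactant at its lowest located minimum at ωB97M-V/def2-TZVP//B3LYP-D3(BJ)/def2-SVP in the gas phase for the 4-methoxyphenyl member. Across its seven members the series spans a range of 1.5 kcal/mol between the lowest and the highest value of the barrier in electronic energy above the reactant at its lowest located minimum at ωB97M-V/def2-TZVP//B3LYP-D3(BJ)/def2-SVP in the gas phase in the series.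

B: Which other quantity moves from member to member? Take the reaction energy.

A: With a halogen on C9 the calculation gives a reaction energy for the bromo member of 25.5 kcal/mol in electronic energy between the separate, relaxed molecules of the two sides at ωB97M-V/def2-TZVP//B3LYP-D3(BJ)/def2-SVP in the gas phase, beside a reaction energy for the chloro member of 27.2 kcal/mol in electronic energy between the separate, relaxed molecules of the two sides at ωB97M-V/def2-TZVP//B3LYP-D3(BJ)/def2-SVP in the gas phase. The three members with a benzene ring on C9 carry a reaction energy for the 4-nitrophenyl member of 26.7 kcal/mol in electronic energy between the separate, relaxed molecules of the two sides at ωB97M-V/def2-TZVP//B3LYP-D3(BJ)/def2-SVP in the gas phase, a reaction energy for the 4-bromophenyl member of 27.1 kcal/mol in electronic energy between the separate, relaxed molecules of the two sides at ωB97M-V/def2-TZVP//B3LYP-D3(BJ)/def2-SVP in the gas phase and a reaction energy for the 4-methoxyphenyl member of 27.7 kcal/mol in electronic energy between the separate, relaxed molecules of the two sides at ωB97M-V/def2-TZVP//B3LYP-D3(BJ)/def2-SVP in the gas phase. The remaining pair has a reaction energy for the methyl member of 28.1 kcal/mol in electronic energy between the separate, relaxed molecules of the two sides at ωB97M-V/def2-TZVP//B3LYP-D3(BJ)/def2-SVP in the gas phase, beside a reaction energy for the trifluoromethyl member of 26.4 kcal/mol in electronic energy between the separate, relaxed molecules of the two sides at ωB97M-V/def2-TZVP//B3LYP-D3(BJ)/def2-SVP in the gas phase.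

B: Now the geometry at the transition state. What do C7-C1 and C3-C1 measure?

A: C7-C1 at the transition state of the methyl member, 2.11 Å, is shorter than C3-C1, 2.19 Å. C3-C1 at the transition state of the chloro member, 2.19 Å, is longer than C7-C1, 2.10 Å, and C3-C1 at the transition state of the bromo member, 2.19 Å, is longer than C7-C1, 2.11 Å. C7-C1 at the transition state of the trifluoromethyl member, 2.14 Å, and C3-C1, 2.16 Å, are about the same. With a benzene ring on C9, the optimised structures have C7-C1 at 2.15 Å and C3-C1 at 2.16 Å at the transition state of the 4-nitrophenyl member, C7-C1 at 2.13 Å and C3-C1 at 2.16 Å at the transition state of the 4-bromophenyl member and C7-C1 at 2.14 Å and C3-C1 at 2.16 Å at the transition state of the 4-methoxyphenyl member.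

B: Distances are one view. Is there a second measure of how the two bonds stand?

A: By bond order is meant the Wiberg bond order in the IAO basis, at B3LYP-D3(BJ)/def2-SVP.

B: Then how far has each of the two bonds come, member by member?

A: At the transition state of the chloro member, C3-C1 and C7-C1 are about equally far along, and at the transition state of the bromo member, C3-C1 and C7-C1 are about equally far along. At the transition state of the trifluoromethyl member, C3-C1 and C7-C1 are about equally far along. For the benzene rings, at the transition state of the 4-nitrophenyl member, C7-C1 and C3-C1 are about equally far along, at the transition state of the 4-bromophenyl member, C3-C1 and C7-C1 are about equally far along, and C7-C1 and C3-C1 are about equally far along at the transition state of the 4-methoxyphenyl member.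

B: And how evenly does the change run across the bonds?

A: The calculation assigns a synchronicity of 0.97 at the transition state of the methyl member, a synchronicity of 0.97 at the transition state of the bromo member and a synchronicity of 0.97 at the transition state of the chloro member. Beside these stand a synchronicity of 1.00 at the transition state of the trifluoromethyl member and a synchronicity of 1.00 at the transition state of the 4-nitrophenyl member, and the pair of remaining rings has a synchronicity of 1.00 at the transition state of the 4-bromophenyl member and a synchronicity of 1.00 at the transition state of the 4-methoxyphenyl member.

B: How far have the two bonds come as a pair?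

A: On average the two breaking bonds stand at 60% of their change in bond order at the transition state of the methyl member. On average the two breaking bonds stand at 59% of their change in bond order at the transition state of the chloro member, and on average the two breaking bonds stand at 61% of their change in bond order at the transition state of the 4-methoxyphenyl member.

B: Where does each transition state stand between ring and open chain?

A: The transition state of the 4-bromophenyl member is central, the transition state of the chloro member is central, and the transition state of the bromo member is central. The transition state of the trifluoromethyl member is late, and the transition state of the methyl member is late. The transition state of the 4-methoxyphenyl member is late, and the transition state of the 4-nitrophenyl member is late.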